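Two bonds have to be made in `C=C[C:4]#[N+:8][O-:7].C[C:6](C(F)F)=[O:5]>>C=C[C:4]1=[N:8][O:7][C@@:6](C)(C(F)F)[O:5]1`: C4-O5 and O7-C6. Nothing drawn has to be broken outright: O5-C6 drops to a single bond, and C4-N8, triple on the left, is double on the right. The first partner, `C=C[C:4]#[N+:8][O-:7]`, is an open chain: C4 carries a vinyl group and is joined to N8, which bears the formal positive charge, and N8 is bonded to O7, which bears the formal negative charge. The second partner, `C[C:6](=[O:5])C(F)F`, is a ketone whose carbonyl carbon C6 carries a methyl group and a difluoromethyl group and is double-bonded to O5. The step drawn here, read from left to right, is a 1,3-dipolar cycloaddition of a nitrile oxide to a carbonyl group.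

Each new bond joins a carbon of one partner to an oxygen of the other. In the product, `C=C[C:4]1=[N:8][O:7][C@@:6](C)(C(F)F)[O:5]1`, the atoms C4, N8, O7, C6 and O5 make up a five-membered ring, and the vinyl group stands outside it on C4. C6 now holds four different groups: O5, O7, the methyl group and the difluoromethyl group. N8 stays bonded to C4 and to O7, and the product carries formal charges on none of its atoms.

The drawing leaves the energies open, and the course of the path with them. For that path, unless the sentence names something else, read every energy as electronic energy at B3LYP-D3(BJ)/def2-SVP in the gas phase and every barrier as measured from the complex of the two partners. Throughout, by bond order is meant the Wiberg bond order in the IAO basis. The path runs in one stage.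

The atoms to watch are C4 with O5 and O7 with C6. In the calculation, the point at 4% of the stretch of the path in which the bonds change has an electronic energy at B3LYP-D3(BJ)/def2-SVP in the gas phase of 7.4 kcal/mol above the complex of the two partners, with 2.40 Å for C4-O5 (bond order 0.04), 2.39 Å for O7-C6 (0.09).

Where does the transition state lie? The transition state lies at 41% of the stretch of the path in which the bonds change.

How high does it stand? The climb comes out as a barrier that comes to 15.2 kcal/mol above the complex of the two partners, in electronic energy at B3LYP-D3(BJ)/def2-SVP in the gas phase. Beside it stands a barrier that comes to 15.7 kcal/mol above the complex of the two partners, in electronic energy at ωB97M-V/def2-TZVP//B3LYP-D3(BJ)/def2-SVP in the gas phase.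

How far have the two new bonds changed at this saddle point? The two forming bonds have made 30% of their change in bond order at the transition state, on average: by that measure (under 40% early, over 60% late) it is early; where it lies on the way, in per cent of the stretch, is another measure.

Beyond the transition state, C4-O5 and O7-C6 remain the bonds to read. There, the point at 97% of the stretch of the path in which the bonds change has an electronic energy at B3LYP-D3(BJ)/def2-SVP in the gas phase of 21.4 kcal/mol below the complex of the two partners, with 1.41 Å for C4-O5 (bond order 0.98), 1.55 Å for O7-C6 (0.85). From the point at 97% of that stretch the energy has 6.0 kcal/mol yet to fall to the minimum at the product end of the path. The calculation gives a -27.4 kcal/mol reaction energy between the minima at the two ends of the path, in electronic energy at B3LYP-D3(BJ)/def2-SVP in the gas phase. With the geometries unchanged, a better level, ωB97M-V/def2-TZVP, gives this step a reaction energy of -36.2 kcal/mol.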